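`[CoH:5]<-1(<-[C-:2]#[O+])(<-[C-]#[O+])(<-[C-]#[O+])<-[CH2:4]=[CH:3]1Cn1c2c(c(n1Cc1ccccc1)=O)cc(cc2)[N+](=O)[O-]`

A: The organic partner is an allyl group on a ring nitrogen of an indazolone, and its alkene carbons C3 and C4 hold side-on to cobalt Co5. The indazolone carries a benzyl group on its other ring nitrogen and a nitro group on its benzene ring. Here is this allyl indazolone cobalt hydride complex: `[CoH:5]<-1(<-[C-:2]#[O+])(<-[C-]#[O+])(<-[C-]#[O+])<-[CH2:4]=[CH:3]1Cn1c2c(c(n1Cc1ccccc1)=O)cc(cc2)[N+](=O)[O-]>>[Co:5](<-[C-]#[O+])([CH2:4][CH2:3]Cn1c2c(c(=O)n1Cc1ccccc1)cc(cc2)[N+]([O-])=O)(<-[C-]#[O+])<-[C-:2]#[O+]`

B: What sits on the metal?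

A: The ligands of Co5 at the start include three carbon monoxide ligands. H5 and the alkene complete the set.

B: The neural network potential OrbMol v2 produced geometries and energies; OrbMol v2 imitates ωB97M-V/def2-TZVPD, and a small network trained at this level on like steps corrected energies and geometries alike. Which spin state was taken?

A: The complex was computed as a singlet throughout. How does the alkene lie against the hydride?

B: The alkene starts lined up with the bond from Co5 to H5. And where does the carbonyl carbon C2 stand?

A: At the start C2 stands opposite H5 on Co5, and at the end it stands beside H5.

B: Which atoms move?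

A: C3-H5 forms while Co5-H5 and Co5-C3 turn into an agostic contact.

B: In kind, the step is an insertion of an alkene into a cobalt-hydrogen bond that gives the linear alkyl. Does the metal keep any hold on H5 afterwards?

A: At the end H5 and C3 are held by Co5 in an agostic contact, which the drawing leaves out.

B: How does H5 travel?

A: C3-H5 runs from 1.62 Å at the saddle point to 1.17 Å in the second minimum. Co5-H5 goes from 1.48 Å through 1.49 Å in the transition structure to 1.71 Å.

B: What happens at the metal-carbon contacts?

A: At the transition state Co5-C3 is 2.12 Å; it is 2.19 Å in the first minimum and 2.20 Å in the second minimum. Co5-C4 is 2.07 Å in the transition state and 1.96 Å in the second minimum.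

B: And the alkene bond itself?

A: C3-C4 is 1.40 Å at the transition state, against 1.36 Å in the first minimum and 1.50 Å in the second minimum.

B: Which angles frame the moving hydrogen?

A: The angle C4-Co5-H5 measures 88° at the saddle point, and the angle Co5-H5-C3 measures 86° at the transition state.

B: Now the energies?

A: The scale is gas-phase electronic energy, from the starting form. The step begins with a climb of 2.6 kcal/mol to the saddle point.

B: One starting conformer stands behind the barrier. Where does it finish?

A: The end lies 4.1 kcal/mol below the start. That end faces an activation barrier of 6.7 kcal/mol for the way back.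

B: How firm are these figures?

A: One barrier of the step, forward or back, lies near the error of the method. The electronic energies hold no zero-point energy, and a hydrogen moves in this step.

B: Forms with the ligands rearranged were not computed, and no other reactive group of the molecule was tried. The drawing fixed which carbon ends on cobalt, and the calculation did not choose it.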